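`Cc1ccc([C:7]2=[CH:3][CH2:5][C:6](=[O:4])[CH2:8]2)cc1>>Cc1ccc([C:7]([CH:3]=[CH2:5])=[CH2:8])cc1.[C-:6]#[O+:4]`

`Cl[C:7]1=[CH:3][CH2:5][C:6](=[O:4])[CH2:8]1>>[O+:4]#[C-:6].Cl[C:7]([CH:3]=[CH2:5])=[CH2:8]`

Read from left to right, both reactions drawn here are of one class: each is a cheletropic loss of carbon monoxide from a cyclic ketone to a diene.

Both reactions start from the same skeleton: a ketone in a five-membered carbon ring that also holds one ring double bond. Going round the ring, the carbonyl carbon C6, with its oxygen O4, sits between two carbons, C5 and C8, each bearing two hydrogens. C5 is joined to C3, C8 is joined to C7, and C3 and C7 share the double bond.

In both reactions, C5-C6 and C8-C6 break, and no new bond joins atoms that were apart. C5-C3 rises to a double bond, C7-C8 rises to a double bond, C6-O4 rises to a triple bond, and C3-C7 drops to a single bond.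

The one group that changes sits on C7. The 4-methylphenyl member carries a benzene ring there with a methyl group at the opposite ring position, and the chloro member carries a chlorine atom. C7 has no bond that breaks; it stands next to C8, one of the two carbons that part from C6.

C6 and O4 leave as carbon monoxide. The other product is an open diene, C8, C7, C3, C5, with the group of each member still on C7.

The geometries come from B3LYP-D3(BJ)/def2-SVP for both kinds of energy, the harmonic frequencies from the same level; a gap is called only where it is larger than 1.0 kcal/mol; all barriers here come from one level, B3LYP-D3(BJ)/def2-SVP, in the gas phase; both members' barriers are counted from the reactant at its lowest located minimum; zero-point-corrected means that the zero-point energy of the harmonic vibrations is added to the electronic energy.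

In electronic energy one finds a barrier of 54.6 kcal/mol for the 4-methylphenyl member and of 53.4 kcal/mol for the chloro member: the two lie 1.2 kcal/mol apart, and the chloro member has the lower barrier.

The 4-methylphenyl member's barrier stands at 52.1 kcal/mol and the chloro member's at 50.9 kcal/mol in the zero-point-corrected energy, a gap of 1.2 kcal/mol with the chloro member as the lower.

The 4-methylphenyl member's barrier moves by -2.5 kcal/mol from electronic energy to the zero-point-corrected energy, the chloro member's by -2.5 kcal/mol; the gap, the chloro member's barrier less the 4-methylphenyl member's, stays at -1.2 kcal/mol: no move, to the tenth.

Taking the counted pairs of the class together, 320 pairs of 264 reactions, 2.6 kcal/mol is the median size of a barrier's move and 0.1 kcal/mol that of a gap's; eight of ten gaps move by 0.2 kcal/mol or less; the order that is called in electronic energy, in 131 pairs, stands in the zero-point-corrected energy in 125, is turned round in none and is too close to call in 6; this pair is one of those counted.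

Turning to a further pair of the class, carry the gap over from electronic energy to the zero-point-corrected energy unchanged and allow 0.2 kcal/mol, which covers eight cases of ten; against a gap's 0.1 kcal/mol, a barrier's own median move is 2.6 kcal/mol: twice as much or more; none of these numbers says how accurate the harmonic treatment is.

Here the gap moves by 0.0 kcal/mol and so lies within the 0.2 kcal/mol that eight of ten keep; the chloro member has the lower barrier in electronic energy and in the zero-point-corrected energy alike: the order holds.

How often such an estimate holds was counted on some computed cases of the class; for further cases it may hold less often.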